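What must be known first? The reaction as drawn: `C\C=C(/C=C/C=C/C=C/[CH:8]=[CH:6]/C(O)=O)[C@]1([C@](C=C[C@@H]2[C@@H]1CC=C(C)C2)(C)O)O.[cH:2]1o[cH:7][cH:1][cH:9]1>>C(/C=C/C([C@]1(O)[C@@H]2[C@H](CC(=CC2)C)C=C[C@@]1(C)O)=C\C)=C\C=C\[C@@H:8]1[C@H:2]2O[C@H:7]([CH:1]=[CH:9]2)[C@H:6]1C(=O)O`

The forecaster pictured the furan as the four-carbon partner and the double bond between C8 and C6 as the two-carbon partner. The forecaster was shown the structures, the bonds that change, the method and the questions, but no number.

How hard should such a step be? The forecaster reasoned that the furan would be a poor partner, since reaction would sacrifice the stabilization of its ring. The forecaster argued that the carboxylic acid group should activate the alkene, but that part of the long chain's conjugation would be lost at the transition state. It reasoned that the chain's orbitals would help a little, and that the delocalization penalty would offset this. The forecaster concluded that these costs should push the barrier up.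

Would the two new bonds form evenly? The forecaster reasoned that the furan would act as the electron donor. It argued that C8 would be the more electrophilic end of the alkene, since bonding there would push charge toward the carboxylic acid group on C6. It judged that the polyene on C8 should temper this unevenness and should leave its direction unreversed. The forecaster expected C8-C2 to be the shorter of the two at the transition state and C6-C7 to be the longer.

What kind of step is this, then? This is a Diels-Alder reaction.

The drawing itself can be read directly. C2 and C7 are the two furan carbons bonded to oxygen, C6 bears the carboxylic acid group, and C8 bears the polyene chain. In the product, C8-C2 and C6-C7 are new bonds, and the oxygen bridges C2 and C7.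

An energy means nothing until its terms are fixed. The origin of both geometries and energies is OrbMol v2 (a neural network potential). The potential imitates ωB97M-V with def2-TZVPD. A small network taught on related steps at the potential's target DFT level corrected geometries and energies alike. Gas-phase electronic energy is meant, measured from the complex of both partners.

How high is the climb? The two partners face a 27.7 kcal/mol barrier. The blind guess of 25.0 kcal/mol for the barrier proved 2.7 kcal/mol too low. A single arrangement and conformer of the partners was followed, and a lower one is not ruled out.

And what does the step yield? Next comes an energy change of -2.2 kcal/mol between the two end minima.

Now the transition state itself, and a bond can only be assessed once its measure is fixed: GFN2-xTB supplied the Wiberg bond orders and the charges. For the two new bonds the computation shows a C8-C2 bond order of 0.37 at the saddle and a C6-C7 bond order of 0.36. What of the alkene they draw on? It stands at a C8-C6 bond order of 1.36. The furan ring needs checking too, and there the computed structure has a C2-C9 bond order of 1.29, a C9-C1 bond order of 1.57 and a C1-C7 bond order of 1.29.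

Distances remain, and they need a yardstick. The finished bonds show a C8-C2 separation of 1.56 Å at the path's end and a C6-C7 distance of 1.55 Å at the path's end.

How close do the atoms of each new bond stand at the transition state? The optimised structure shows C8-C2 of length 2.09 Å in the transition structure, and the forecast of 2.10 Å for C8-C2 ended up 0.01 Å too long. For the partner bond, the same structure has C6-C7 at 2.10 Å in the transition structure, and the guess of 2.36 Å for C6-C7 ended up 0.26 Å too long. The carbonyl group on the alkene lies away from the diene (exo), and the other approach is not told here.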